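`F[C:2]F.c1cc([C:3]2=[CH:4]CCC2)co1`

Which of C2-C4, C2-C3 and C4-C3 have to be made or broken in `F[C:2]F.c1cc([C:3]2=[CH:4]CCC2)co1>>F[C:2]1(F)[C@H:4]2CCC[C@@:3]12c1ccoc1`?

The step drawn here, read from left to right, is an addition of a singlet carbene to an alkene (cyclopropanation).

The product side has two new bonds, C2-C4 and C2-C3, and both start from the same carbon. C4-C3 drops to a single bond. As drawn, no bond breaks outright, and each atom on the left stays attached to its partners.

Which molecules stand on the left? The first is `F[C:2]F`, difluorocarbene, a neutral species whose carbon, C2, has two fluorine atoms and no other bond. The second is `C1=C(c2ccoc2)CCC1`, a cyclopentene with a furan ring as its one substituent.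

What sits on the two alkene carbons? The alkene is C3 and C4. C3 carries the furan ring, joined through a ring carbon that lies one atom away from the ring oxygen, and it bears no hydrogen. C4 carries one hydrogen.

What stands on the right? There is one molecule, `F[C:2]1(F)[C@H:4]2CCC[C@:3]21c1ccoc1`, in which a three-membered ring shares an edge with a five-membered ring. That shared edge is C4-C3, and C2 stands opposite it with its two fluorine atoms.

Which atoms of the product are stereocentres? Both C3 and C4 are stereocentres as drawn, and the labelled structure fixes their configuration.

Both reaction energies are taken between the separate, relaxed molecules of the two sides, the reactant side's energy being taken off the product side's; the class is one in which two molecules become one; the level is B3LYP-D3(BJ)/def2-SVP in the gas phase, for geometries and harmonic frequencies too; free energies are for ideal gases at 298.15 K, each species at 1 atm.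

In electronic energy the reaction energy is -52.2 kcal/mol, in free energy -35.4 kcal/mol: this step's correction comes to +16.8 kcal/mol.

Two molecules end as one, so free motion has turned into vibration: the entropy term alone comes to +13.8 kcal/mol; beside the entropy term stands +3.0 kcal/mol of zero-point energy and thermal enthalpy.

Over 22,021 computed steps of every class in which two molecules become one (up to 28 non-hydrogen atoms), the corrections centre on a median of +18.1 kcal/mol, with four in five between +16.1 kcal/mol and +19.7 kcal/mol; without a class to go by, the estimate is the electronic reaction energy plus 18.1 kcal/mol, give or take 2.0 kcal/mol. That margin comes from the classes counted, most of them cycloadditions, and does not hold for every class: many steps that join two molecules add only about 15 kcal/mol.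

Counting this class alone, 134 steps give a median correction of +16.7 kcal/mol, four in five between +16.1 kcal/mol and +17.2 kcal/mol; this step lies inside that range.

Knowing the class sharpens the estimate: add 16.7 kcal/mol to the electronic reaction energy of a further step to reach the one in free energy, margin 0.6 kcal/mol (how far that range reaches from its median); what the margin covers is the correction's spread, not the error of a reaction energy.

On this step, by the count of molecules alone, -52.2 kcal/mol plus 18.1 kcal/mol gives -34.1 kcal/mol, 1.3 kcal/mol from the computed -35.4 kcal/mol: inside the count's margin of 2.0 kcal/mol.

The class's rule, worked likewise: -52.2 kcal/mol plus 16.7 kcal/mol gives -35.5 kcal/mol, 0.1 kcal/mol from the computed -35.4 kcal/mol, inside the class's margin of 0.6 kcal/mol; of the two the class's rule lands nearer.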